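`C[C@@H:6]1[CH:4]=[C:7](c2ccc(F)cc2)[CH2:2][N:1]=[N:5]1>>C/[CH:6]=[CH:4]\[C:7](c1ccc(F)cc1)=[CH2:2].[N:1]#[N:5]`

`C[C@@H:6]1[CH:4]=[C:7](C(=O)C(F)(F)F)[CH2:2][N:1]=[N:5]1>>C/[CH:6]=[CH:4]\[C:7](C(=O)C(F)(F)F)=[CH2:2].[N:1]#[N:5]`

Taken from left to right as drawn, the one reaction is a retro-Diels-Alder loss of dinitrogen from a 3,6-dihydropyridazine to a diene and so is the other.

Same in both: the left-hand side is one molecule, a six-membered ring of four carbons and two adjacent nitrogens, and the right-hand side is two molecules, an open-chain diene and dinitrogen. Ring atoms in order: N1, N5, C6, C4, C7, C2, then back to N1, with a methyl group on C6. Bond changes, told once for the 4-fluorophenyl member and the trifluoroacetyl member alike: C6-N5 and C2-N1 are gone on the right-hand side. N1-N5, drawn double on the left, is a triple bond on the right. C6-C4 and C7-C2, single on the left, are double on the right, and C4-C7 drops to a single bond. That leaves the open chain C6, C4, C7, C2.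

The one changed group sits on C7: a fluorinated benzene ring in the 4-fluorophenyl member, joined through a ring carbon with fluorine para to it, and a carbonyl carbon bearing a trifluoromethyl group in the trifluoroacetyl member. On the left-hand side C7 is a ring carbon at one end of the C4-C7 double bond. C7 itself holds neither of the two bonds that break; C2, right next to it, holds one. On the right-hand side the group stands on C7 as an inner carbon of the chain, between C4 and C2.

The same structures, those optimised at B3LYP-D3(BJ)/def2-SVP, are used at both levels; a reaction energy is, for both members, the difference between the separate, relaxed molecules of the two sides, left-hand side subtracted from right-hand side; neither the kind of energy nor the medium changes: each number is an electronic reaction energy in the gas phase; a difference of 1.0 kcal/mol or less is too close to call; above that, the lower reaction energy is the more negative or less positive one.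

Taken at B3LYP-D3(BJ)/def2-SVP, the reaction energy is -28.2 kcal/mol in the 4-fluorophenyl member's case and -26.9 kcal/mol in the trifluoroacetyl member's: the 4-fluorophenyl member is lower in reaction energy by 1.3 kcal/mol.

At ωB97M-V/def2-TZVP, -33.1 kcal/mol is computed as the reaction energy of the 4-fluorophenyl member, -33.1 kcal/mol as that of the trifluoroacetyl member, one and the same value to the tenth: no lower member is named.

Subtracting the 4-fluorophenyl member's reaction energy from the trifluoroacetyl member's gives the energy of a formal exchange: the trifluoroacetyl member's reaction forwards, the 4-fluorophenyl member's backwards.

The shifts from B3LYP-D3(BJ)/def2-SVP to ωB97M-V/def2-TZVP are -4.9 kcal/mol (the 4-fluorophenyl member) and -6.2 kcal/mol (the trifluoroacetyl member); that takes the difference from +1.3 kcal/mol to 0.0 kcal/mol: a change of 1.3 kcal/mol.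

For this class the count runs over 315 pairs, which draw on 253 reactions: by size, reaction energies shift by 4.5 kcal/mol in the median and differences change by 0.5 kcal/mol; eight in ten differences change by no more than 1.2 kcal/mol; a lower member is named at B3LYP-D3(BJ)/def2-SVP in 240 pairs; at ωB97M-V/def2-TZVP that member stays lower in 201, gives way in none, and the call is too close in 39; this pair is part of that count.

For a pair of the class that was not counted, no correction is applied: the difference at B3LYP-D3(BJ)/def2-SVP is taken over at ωB97M-V/def2-TZVP, and eight times out of ten that misses by 1.2 kcal/mol or less; in 201 of the 240 ranked pairs the lower member stays the same; single reaction energies are shifted at least twice as much, 4.5 kcal/mol against 0.5 kcal/mol in the median; what is measured is the change of level, not the error of either level.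

The rule, applied to this pair, misses by 1.3 kcal/mol, outside the 1.2 kcal/mol allowed; at B3LYP-D3(BJ)/def2-SVP the lower reaction energy belongs to the 4-fluorophenyl member; at ωB97M-V/def2-TZVP the call is too close.

How often such an estimate holds was counted on some computed cases of the class; for further cases it may hold less often.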